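We have three bonds to deal with in `CO[Si:9]OC.Clc1cccc([SiH3:5])c1>>CO[SiH:9](OC)[SiH2:5]c1cccc(Cl)c1`: Si9-Si5 forms, Si9-H5 forms, and Si5-H5 breaks. On the left, Si9 carries two methoxy groups and no hydrogen, and Si5 carries H5, two further hydrogens and a benzene ring with a chlorine on it. So H5 ends up on Si9, and Si9 ends up joined to Si5. The step drawn here, read from left to right, is an insertion of a silylene into the Si-H bond of a hydrosilane.

Now, when we say "the barrier" of this step, what exactly do we mean? How high is the saddle point above the complex of the two partners? How far does that figure move when we change the kind of energy, and how far when we change the level or the surroundings?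

Let us fix our convention: unless the sentence names something else, read every energy as electronic energy at ωB97M-V/def2-TZVP on geometries from B3LYP-D3(BJ)/def2-SVP in the gas phase and every barrier as measured from the complex of the two partners. For the bare electronic energy, the calculation gives a barrier of 30.2 kcal/mol in electronic energy above the complex of the two partners at ωB97M-V/def2-TZVP//B3LYP-D3(BJ)/def2-SVP in the gas phase.

We go through the kinds of energy one rung at a time. With zero-point energy included, we stand at a barrier of 29.5 kcal/mol in electronic energy with zero-point energy above the complex of the two partners at ωB97M-V/def2-TZVP//B3LYP-D3(BJ)/def2-SVP in the gas phase. Enthalpy is the next rung, with a barrier of 28.8 kcal/mol in enthalpy above the complex of the two partners at ωB97M-V/def2-TZVP//B3LYP-D3(BJ)/def2-SVP in the gas phase.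

The free energy of activation is the Gibbs energy of the saddle point minus the Gibbs energy of the starting minimum, the quantity that enters a rate through transition state theory.

On this rung we have a barrier of 29.9 kcal/mol in free energy (harmonic, 1 atm) above the complex of the two partners at ωB97M-V/def2-TZVP//B3LYP-D3(BJ)/def2-SVP in the gas phase. The treatment of low modes comes next, with a barrier of 30.1 kcal/mol in free energy (low modes after Grimme, 1 atm) above the complex of the two partners at ωB97M-V/def2-TZVP//B3LYP-D3(BJ)/def2-SVP in the gas phase. The standard state is the last rung, and there we write a barrier of 29.9 kcal/mol in free energy (harmonic, 1 M) above the complex of the two partners at ωB97M-V/def2-TZVP//B3LYP-D3(BJ)/def2-SVP in the gas phase. With the low modes treated as before, we write a barrier of 30.1 kcal/mol in free energy (low modes after Grimme, 1 M) above the complex of the two partners at ωB97M-V/def2-TZVP//B3LYP-D3(BJ)/def2-SVP in the gas phase.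

Now we hold the geometries and change the level. On the geometries optimised at B3LYP-D3(BJ)/def2-SVP, the saddle point's and those of the minima on both sides, the barrier in electronic energy above the complex of the two partners in the gas phase comes to 33.8 kcal/mol at B3LYP-D3(BJ)/def2-SVP, 33.4 kcal/mol at B3LYP-D3(BJ)/6-31G(d), 27.4 kcal/mol at PBE0-D3(BJ)/def2-SVP, 32.0 kcal/mol at ωB97X-D/6-311+G(d,p) and 30.2 kcal/mol at ωB97M-V/def2-TZVP.

Last come the surroundings. Here, at B3LYP-D3(BJ)/def2-SVP, in electronic energy, the SMD (solvation model based on density) continuum model of toluene in place of the gas phase moves the barrier, counted from the complex of the two partners, by 0.1 kcal/mol: the two values count as about the same. Likewise, at B3LYP-D3(BJ)/def2-SVP, in electronic energy, the SMD (solvation model based on density) continuum model of acetonitrile in place of the gas phase moves the barrier, counted from the complex of the two partners, by 0.3 kcal/mol: the two values count as about the same.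

Where does the step lead? The path ends with a -16.2 kcal/mol reaction energy in electronic energy between the minima at the two ends of the path at B3LYP-D3(BJ)/def2-SVP in the gas phase. The step closes with a -19.1 kcal/mol reaction energy in electronic energy between the minima at the two ends of the path at ωB97M-V/def2-TZVP//B3LYP-D3(BJ)/def2-SVP in the gas phase.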